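`COCC(=O)[N:2]=[S@@:3](c1ccccc1)[CH2:6][CH3:7]`

Notes to self, starting with what sits at the reacting atoms. S3 carries three groups: N2, a phenyl ring and an ethyl chain bound through its methylene carbon C6. N2 bears the methoxyacetyl group, attached through the carbonyl carbon. Next to C6 stands the methyl carbon C7, and H7 is one of its three hydrogens.

As drawn: `COCC(=O)[N:2]=[S@@:3](c1ccccc1)[CH2:6][CH3:7]>>[CH2:7]=[CH2:6].COCC(=O)[NH:2][S:3]c1ccccc1`.

As drawn, from left to right, this step is a syn elimination of a sulfilimine over five centres, the nitrogen taking the beta hydrogen, giving an alkene and a sulfenamide.

The left side is a single molecule, the sulfilimine, with nitrogen and sulfur drawn double-bonded and a configuration specified at S3. The right side has two molecules. One is ethene, built from C6 and C7, each carbon now carrying two hydrogens. The other is the sulfenamide, which holds the phenyl ring on S3 and the methoxyacetyl group on N2, with a single bond drawn between nitrogen and sulfur.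

Two bonds break: C7-H7 and C6-S3. One new bond forms, N2-H7, as H7 passes from C7 to N2. C7-C6 rises to a double bond. On the product side, S3 has two neighbours, N2 and a ring carbon of the phenyl group, and no configuration is specified there. N2 has three neighbours on that side: S3, the former H7 and the carbonyl carbon. The carbonyl carbon stands between N2 and a methylene carbon, and that methylene carbon carries the methoxy oxygen.

All energies are electronic energies in the gas phase; each reaction energy is taken between the separate, relaxed molecules of the two sides; the two levels differ in how the energy is computed, not in the structures: the geometries are those of B3LYP-D3(BJ)/def2-SVP. This step's reaction energy reads -10.3 kcal/mol at B3LYP/def2-SVP and -3.5 kcal/mol at B3LYP-D3(BJ)/def2-SVP, a shift of +6.8 kcal/mol. In this class, with 39 steps counted, the median shift is +6.6 kcal/mol, with eight of ten between +5.8 kcal/mol and +9.8 kcal/mol; among those counted, this step lies inside that span. On a further step of the class, the reaction energy at B3LYP-D3(BJ)/def2-SVP is estimated as the one at B3LYP/def2-SVP plus 6.6 kcal/mol, with a margin of 3.2 kcal/mol, as far as that span reaches from the median; the margin is on the shift between the two levels alone, not on how accurate either level is. This step by the rule: -10.3 kcal/mol plus 6.6 kcal/mol comes to -3.7 kcal/mol; at B3LYP-D3(BJ)/def2-SVP the calculation gives -3.5 kcal/mol, a gap of 0.2 kcal/mol, inside the margin.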